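Study notes on one step, as drawn: `c1csc([CH:9]=[CH2:3])c1.Fc1cc(F)cc([C:5](=[O:1])[O:6][OH:8])c1>>c1csc([C@H:9]2[CH2:3][O:8]2)c1.Fc1cc(F)cc([C:5]([OH:1])=[O:6])c1`.

The forecaster thought of the thiophene ring as electron-rich and expected it to make the conjugated vinyl group more nucleophilic than a plain terminal alkene. As drawn, from left to right, this step is an epoxidation of an alkene by a peracid (the Prilezhaev reaction). Partner A is `[CH2:3]=[CH:9]c1cccs1`, which bears C3 and C9, and partner B is `[O:1]=[C:5]([O:6][OH:8])c1cc(F)cc(F)c1`, which bears O1, H8, C5, O6 and O8.

Reading the drawing before going on: C3 is the methylene end of the vinyl group, and C9 is the vinyl carbon joined to the thiophene ring. O8 is the outer peroxide oxygen and carries H8. O6 is the inner peroxide oxygen, joined to C5, and O1 is the carbonyl oxygen on C5. Three bonds form and two break. C3-O8 and C9-O8 form, H8-O1 forms, and O8-H8 and O8-O6 break. The alkene bond C3-C9 drops to a single bond, and in the carboxyl unit, C5-O1 drops to a single bond and O6-C5 rises to a double bond. The first product, `c1csc([C@H]2CO2)c1`, has a three-membered ring. The second product is `O=C(O)c1cc(F)cc(F)c1`.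

Back to the forecaster's reasoning. The forecaster expected the two fluorines on partner B to make O8 a better electrophile and the carboxylate a better leaving group. It reasoned that both effects would lower the barrier. The forecaster argued that donation from the thiophene ring would stabilise positive charge on C9, so O8 should approach C3 closely and the bond to C9 should lag. The forecaster expected H8 to stay largely on O8 until the carbon-oxygen bonds had formed, so H8-O1 should remain long. It reasoned that O8-O6 would be only partly stretched and that the proton would have hardly moved. The forecaster concluded that the transition state would be early, and it thought that an exothermic step would suit such a picture.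

Now the geometry, starting with the bond at the methylene end. The calculation has C3-O8 at 1.43 Å at the product end of the path and, for the saddle point, C3-O8 at 1.96 Å at the transition state. The forecast of 2.02 Å for C3-O8 was 0.06 Å too long, which counts as a hit. The second carbon-oxygen contact comes next: C9-O8 at the transition state, 2.41 Å, is longer than C3-O8, 1.96 Å.

Over on the proton's side, the optimised structures give H8-O1 at 1.00 Å at the product end of the path and, for the saddle point, H8-O1 at 1.71 Å at the transition state. The forecast of 1.50 Å for H8-O1 was 0.21 Å too short. The proton's old bond begins with O8-H8 at 0.99 Å at the reactant end of the path, and at the saddle point O8-H8 at the transition state, 1.00 Å, is shorter than H8-O1, 1.71 Å. The peroxide bond begins with O8-O6 at 1.42 Å at the reactant end of the path and stands at the saddle point with O8-O6 at 1.80 Å at the transition state.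

Lengths alone leave the bonds hard to compare, so bond orders come in here. By bond order is meant the Wiberg bond order in the IAO basis, by charge the IAO charge, at B3LYP-D3(BJ)/def2-SVP. The two contacts of the new ring carry a C3-O8 bond order of 0.36 at the transition state and a C9-O8 bond order of 0.15. The two bonds on their way out carry an O8-O6 bond order of 0.54 and an O8-H8 bond order of 0.74. The carboxyl unit shows an O6-C5 bond order of 1.28 and a C5-O1 bond order of 1.60.

Next question: how far has each bond come? C3-O8 stands at 39% of its change in bond order, and C9-O8 stands at 17% of its change in bond order. On the breaking side, O8-O6 stands at 45% of its change in bond order, and O8-H8 stands at 5% of its change in bond order. For the proton's new bond, H8-O1 stands at 7% of its change in bond order. The several forming and breaking bonds have made 23% of their change in bond order on average. The blind forecast that the transition state would be early holds: the transition state is early. The path runs in two stages through a single transition state, with no minimum between them.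

Charge between the molecules is worth one line: partner A has given up 0.32 e of charge at the transition state. The frontier orbitals go with it, and here the gap from the HOMO of partner B to the LUMO of partner A at B3LYP-D3(BJ)/def2-SVP, 6.3 eV, is larger than the gap from the HOMO of partner A to the LUMO of partner B at B3LYP-D3(BJ)/def2-SVP, 3.7 eV.

Now the energies. Energies are given in electronic energy at ωB97M-V/def2-TZVP//B3LYP-D3(BJ)/def2-SVP in the gas phase and a barrier is counted from the separated molecules, unless something else is named. For the whole step the calculation has a reaction energy that comes to -48.3 kcal/mol between the separate, relaxed molecules of the two sides, in electronic energy at ωB97M-V/def2-TZVP//B3LYP-D3(BJ)/def2-SVP in the gas phase. Split by partner at the saddle point, the 2.1 kcal/mol of electronic energy to distort partner A, the 23.4 kcal/mol of electronic energy to distort partner B and the electronic interaction energy of -16.0 kcal/mol between them add up to the barrier of 9.5 kcal/mol in electronic energy above the separated molecules at B3LYP-D3(BJ)/def2-SVP in the gas phase. The climb that goes into these notes comes out as a 21.6 kcal/mol barrier above the separated molecules, in electronic energy at ωB97M-V/def2-TZVP//B3LYP-D3(BJ)/def2-SVP in the gas phase. The blind forecast of 12.0 kcal/mol for the barrier in electronic energy above the separated molecules at ωB97M-V/def2-TZVP//B3LYP-D3(BJ)/def2-SVP in the gas phase was 9.6 kcal/mol too low.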